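Question: how high is the barrier for the cycloaddition `Cl[C:2](=[CH2:6])[CH:8]=[O:5].C1C[CH:7]=[CH:4]1>>Cl[C:2]1=[CH:8][O:5][C@@H:7]2CC[C@@H:4]2[CH2:6]1`, and what does that number depend on?

Read the structures as drawn. In `Cl[C:2](=[CH2:6])[CH:8]=[O:5]` the carbon C2 carries a chlorine atom, a terminal methylene end C6 and the aldehyde carbon C8, which bears O5. In `C1C[CH:7]=[CH:4]1` the alkene carbons C4 and C7 belong to a four-membered ring and each has a ring methylene group as neighbour. The bond C6-C4 forms and the bond O5-C7 forms. C6-C2 drops to a single bond, C8-O5 drops to a single bond, C4-C7 drops to a single bond, and C2-C8 rises to a double bond. The reacting atoms form a ring of six at the exo transition state, and the product is `ClC1=CO[C@@H]2CC[C@@H]2C1`.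

From the structures alone, the forecaster reasoned that the chlorine would make the oxygen-containing four-atom partner a better acceptor. It reasoned that the small ring would make the alkene a good donor. The forecaster expected these effects to help the approach, but it thought that the exo arrangement would give up some stabilisation. For the reaction energy, the forecaster argued that turning the two ring carbons tetrahedral should relieve the small ring. It thought that giving up the carbon-oxygen double bond would cost part of the energy release.

Now the convention for the energies: the level is ωB97M-V/def2-TZVP//B3LYP-D3(BJ)/def2-SVP in the gas phase and the energies are given in electronic energy, unless something else is named; a barrier is counted from the separated molecules. For the climb, the calculation finds a 19.5 kcal/mol barrier in electronic energy above the separated molecules at ωB97M-V/def2-TZVP//B3LYP-D3(BJ)/def2-SVP in the gas phase. On the height of the saddle point, the blind forecast of 23.0 kcal/mol for the barrier in electronic energy above the separated molecules at ωB97M-V/def2-TZVP//B3LYP-D3(BJ)/def2-SVP in the gas phase was 3.5 kcal/mol too high. The product side comes out with a reaction energy of -37.6 kcal/mol in electronic energy between the separate, relaxed molecules of the two sides at ωB97M-V/def2-TZVP//B3LYP-D3(BJ)/def2-SVP in the gas phase. The blind forecast of -22.0 kcal/mol for the reaction energy in electronic energy between the separate, relaxed molecules of the two sides at ωB97M-V/def2-TZVP//B3LYP-D3(BJ)/def2-SVP in the gas phase was 15.6 kcal/mol too high.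

The same saddle point yields other values once the level of theory is changed: keeping the structures of the saddle point and of the minima on both sides as B3LYP-D3(BJ)/def2-SVP gave them, the barrier in electronic energy above the separated molecules in the gas phase is 12.9 kcal/mol at B3LYP-D3(BJ)/def2-SVP, 19.0 kcal/mol at M06-2X/def2-TZVP, 11.2 kcal/mol at PBE0-D3(BJ)/def2-SVP, 18.1 kcal/mol at ωB97X-D/6-311+G(d,p) and 19.5 kcal/mol at ωB97M-V/def2-TZVP. Against the geometry's own level, going from B3LYP-D3(BJ)/def2-SVP to M06-2X/def2-TZVP//B3LYP-D3(BJ)/def2-SVP, in electronic energy in the gas phase, raises the barrier, counted from the separated molecules, by 6.0 kcal/mol. In the same comparison, going from B3LYP-D3(BJ)/def2-SVP to ωB97X-D/6-311+G(d,p)//B3LYP-D3(BJ)/def2-SVP, in electronic energy in the gas phase, raises the barrier, counted from the separated molecules, by 5.2 kcal/mol. Finally, going from B3LYP-D3(BJ)/def2-SVP to PBE0-D3(BJ)/def2-SVP//B3LYP-D3(BJ)/def2-SVP, in electronic energy in the gas phase, lowers the barrier, counted from the separated molecules, by 1.8 kcal/mol.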